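What do the structures themselves commit us to? In `CCO[CH2:9][C:1][N:8](C)C` the ethoxy group sits on C9, and C9 carries two hydrogens, one of them H9. Next to C9 stands C1, which is bound to two atoms: C9 and N8, the nitrogen of the dimethylamino group. The product, `CCO/[CH:9]=[CH:1]\[N:8](C)C`, keeps both groups on their carbons, and the former H9 now stands on C1. So the H9-C9 bond breaks, the H9-C1 bond forms, and C9-C1 rises to a double bond. As drawn, from left to right, this step is a 1,2-shift of hydrogen in a singlet carbene.

What has to be known next? How high is the saddle point between these two structures? And when someone quotes "the barrier", which kind of energy is meant, and does the height stay put from one kind to the next?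

Before any height can be quoted, its terms must be fixed: what follows is electronic energy at ωB97M-V/def2-TZVP on geometries from B3LYP-D3(BJ)/def2-SVP in the gas phase wherever nothing else is named, with each barrier counted from the reactant at its lowest located minimum. The calculation places the saddle point at a 25.1 kcal/mol barrier in electronic energy above the reactant at its lowest located minimum at ωB97M-V/def2-TZVP//B3LYP-D3(BJ)/def2-SVP in the gas phase.

Is that the number to carry forward? A careful reader asks first what bare electronic energy leaves out. Zero-point energy is the vibrational energy that a molecule keeps even in its lowest vibrational state. With that term included, the saddle point stands at a 22.6 kcal/mol barrier in electronic energy with zero-point energy above the reactant at its lowest located minimum at ωB97M-V/def2-TZVP//B3LYP-D3(BJ)/def2-SVP in the gas phase.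

Enthalpy is the next kind to check, and the step has a 22.4 kcal/mol barrier in enthalpy above the reactant at its lowest located minimum at ωB97M-V/def2-TZVP//B3LYP-D3(BJ)/def2-SVP in the gas phase.

Free energy requires two further choices to be stated: the treatment of the low modes and the standard state. Taking the low modes as harmonic, the calculation arrives at a 22.8 kcal/mol barrier in free energy (harmonic, 1 atm) above the reactant at its lowest located minimum at ωB97M-V/def2-TZVP//B3LYP-D3(BJ)/def2-SVP in the gas phase. What does a change of standard state do to that figure? The step shows a 22.8 kcal/mol barrier in free energy (harmonic, 1 M) above the reactant at its lowest located minimum at ωB97M-V/def2-TZVP//B3LYP-D3(BJ)/def2-SVP in the gas phase.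

And what of the low modes themselves? Treated after Grimme, they give a 22.8 kcal/mol barrier in free energy (low modes after Grimme, 1 atm) above the reactant at its lowest located minimum at ωB97M-V/def2-TZVP//B3LYP-D3(BJ)/def2-SVP in the gas phase. The last combination to ask about pairs that treatment with the other standard state, and it gives a 22.8 kcal/mol barrier in free energy (low modes after Grimme, 1 M) above the reactant at its lowest located minimum at ωB97M-V/def2-TZVP//B3LYP-D3(BJ)/def2-SVP in the gas phase.

Where does the step lead once the saddle point is passed?

The step has a -30.5 kcal/mol reaction energy in electronic energy between the minima at the two ends of the path at ωB97M-V/def2-TZVP//B3LYP-D3(BJ)/def2-SVP in the gas phase.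

The path shows a -33.7 kcal/mol reaction energy in electronic energy between the minima at the two ends of the path at B3LYP-D3(BJ)/def2-SVP in the gas phase.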